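`CC(C)/[CH:3]=[S+:4]/[O-:1].C/[CH:7]=[CH:2]\c1ccoc1>>CC(C)[C@@H:3]1[S:4][O:1][C@@H:2](c2ccoc2)[C@H:7]1C`

`CC(C)/[CH:3]=[S+:4]/[O-:1].C/[CH:7]=[CH:2]\C(F)(F)F>>CC(C)[C@H:3]1[S:4][O:1][C@H:2](C(F)(F)F)[C@@H:7]1C`

Each of the two reactions drawn here, read from left to right, is a 1,3-dipolar cycloaddition of a sulfine (a thiocarbonyl oxide) to an alkene.

The single change between the two structures lies on the alkene, at C2: the 3-furyl member carries there a furan ring, bound through a ring carbon that has no bond to the ring oxygen, and the trifluoromethyl member carries a carbon with three fluorines. The partner in both members is one sulfine, in which C3 bears an isopropyl group and a hydrogen and is double-bonded to S4, and S4 bears O1; S4 has the formal positive charge and O1 the formal negative one. The alkene in each member joins C7, which bears a methyl group and a hydrogen, to C2 by a double bond. Two bonds form: C3-C7 and O1-C2. C3-S4 and C7-C2 each drop to a single bond, and no bond breaks as drawn. The varied group stands directly on C2, an atom that gains a bond, and one atom away from C7. Each product is a saturated ring of five atoms, running C3, S4, O1, C2, C7 and closed by C3-C7, with no formal charge on S4 or O1, the isopropyl group on C3, the methyl group on C7 and the varied group on C2.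

The geometries come from B3LYP-D3(BJ)/def2-SVP for both kinds of energy, the harmonic frequencies from the same level; the zero of both barriers is the separated molecules; at 1.0 kcal/mol or less a gap counts as too close to call; the level B3LYP-D3(BJ)/def2-SVP and the gas phase hold for every barrier here; for the free energies every molecule counts as an ideal gas at 1 atm and 298.15 K; two freely moving molecules have become one body at the saddle point, which trades translation and rotation for vibration, and the free energy counts this trade where the electronic energy does not.

In electronic energy the calculation gives 8.8 kcal/mol for the 3-furyl member and 9.4 kcal/mol for the trifluoromethyl member, a gap of 0.6 kcal/mol: too close to call.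

In free energy the barrier is 23.7 kcal/mol for the 3-furyl member and 24.9 kcal/mol for the trifluoromethyl member, a gap of 1.2 kcal/mol with the 3-furyl member as the lower.

From electronic energy to free energy the 3-furyl member's barrier moves by +14.9 kcal/mol and the trifluoromethyl member's by +15.5 kcal/mol; the gap between the two, counted as the trifluoromethyl member's barrier less the 3-furyl member's, changes from +0.6 kcal/mol to +1.2 kcal/mol, by 0.6 kcal/mol.

Across 436 counted pairs of 356 reactions in this class, the sizes of the moves have these medians: 14.8 kcal/mol for a barrier, 0.4 kcal/mol for a gap; for eight of ten gaps the move is 0.8 kcal/mol or less; the order that is called in electronic energy, in 297 pairs, stands in free energy in 245, is turned round in none and is too close to call in 52; this pair is among those counted.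

Should a further pair of this class come up, carry the gap over from electronic energy to free energy unchanged and allow 0.8 kcal/mol, which covers eight cases of ten; against a gap's 0.4 kcal/mol, a barrier's own median move is 14.8 kcal/mol: twice as much or more; none of these numbers says how accurate the harmonic treatment is.

For this pair the gap's move is 0.6 kcal/mol: within the 0.8 kcal/mol of eight in ten; the order of the two is too close to call in electronic energy and called in free energy, with the 3-furyl member the lower.

How often such an estimate holds was counted on some computed cases of the class; for further cases it may hold less often.

Each member's transition state is the exo one; the endo paths are not compared here. Oxidised sulfur needs a larger basis than def2-SVP. On the same geometries the more reliable ωB97M-V/def2-TZVP gives electronic barriers of 20.4 kcal/mol for the 3-furyl member and 21.8 kcal/mol for the trifluoromethyl member.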